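In `C[C:7](=[CH2:9])[C:5](C)=[O:6].C1C[CH:8]=[CH:4]O1>>C[C:7]1=[C:5](C)[O:6][C@H:4]2OCC[C@H:8]2[CH2:9]1`, a methyl group sits on C7 and another on C5, and the ring oxygen of the second molecule sits directly on C4. As drawn, from left to right, this step is a hetero-Diels-Alder reaction of a heterodiene with an alkene. The heterodiene is `[CH2:9]=[C:7](C)[C:5](C)=[O:6]`, a methyl ketone whose carbonyl carbon C5 carries O6 and is joined to C7, and C7 in turn carries the methylene end C9. The alkene is `[CH:8]1=[CH:4]OCC1`, a five-membered ring with one oxygen, in which C4 and C8 are the two carbons of the double bond; each of them bears one hydrogen, and C8 has a ring methylene group as its neighbour. Two bonds form: C9-C8 joins the methylene end to the alkene, and O6-C4 joins the carbonyl oxygen to the carbon that holds the ring oxygen. C9-C7, C5-O6 and C8-C4 each drop to a single bond, and C7-C5 rises to a double bond. New in `C[C:7]1=[C:5](C)[O:6][C@H:4]2OCC[C@H:8]2[CH2:9]1` is a six-membered ring holding one oxygen, fused to the five-membered ring of the alkene along C8-C4. C4 now bears two oxygens and one hydrogen, C8 bears C9, and the two methyl groups stand on the new double bond. Measured from the separated molecules, the two barriers share one level, B3LYP-D3(BJ)/def2-SVP, which also gave geometries and harmonic frequencies; each gas counts as ideal, 1 atm, 298.15 K; in this class two molecules meet at the saddle point. The Gibbs free energy of activation is the electronic barrier plus the changes in zero-point energy and thermal enthalpy, plus the entropy term, which is minus the temperature times the change in entropy. The electronic barrier of this step, 13.5 kcal/mol, becomes 28.5 kcal/mol in free energy: the correction amounts to +15.0 kcal/mol. +14.2 kcal/mol is the entropy term by itself: where two molecules moved and turned freely, one unit does so at the saddle point, and the rest has become vibration. The class is counted over 153 steps: their median correction is +14.6 kcal/mol, and four in five of them fall between +13.8 kcal/mol and +15.5 kcal/mol; the step told here lies inside that range. An estimate for a further step of the class: its electronic barrier and 14.6 kcal/mol on top, give or take 0.9 kcal/mol; at least four counted steps in five bear that out. Tried on this step: 13.5 kcal/mol and 14.6 kcal/mol add up to 28.1 kcal/mol; the calculation gives 28.5 kcal/mol: 0.4 kcal/mol off, inside the margin. On the same geometries the more reliable ωB97M-V/def2-TZVP gives this step an electronic barrier of 21.4 kcal/mol.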